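`[CH:1]#[N+:7][NH-:2].CC(=O)[C:6](C)=[CH2:3]`

The ring in which the bonds change has five atoms at the saddle point, C1, N7 and N2 from one molecule and C3 and C6 from the other, and the step as drawn is `[CH:1]#[N+:7][NH-:2].CC(=O)[C:6](C)=[CH2:3]>>CC(=O)[C@@:6]1(C)[CH:1]=[N:7][NH:2][CH2:3]1`. The step drawn here, read from left to right, is a 1,3-dipolar cycloaddition of a nitrile imine to an alkene. The nitrile imine `[CH:1]#[N+:7][NH-:2]` is a chain of three heavy atoms. C1, a terminal carbon bearing one hydrogen, is triple-bonded to N7, and N7 is singly bonded to N2, a terminal nitrogen that also bears one hydrogen. As drawn, N7 carries a formal positive charge and N2 a formal negative charge. Neither end of this molecule has a substituent beyond its hydrogen. The alkene `[CH2:3]=[C:6](C)C(C)=O` has its double bond between C3 and C6. C3 is a methylene end with two hydrogens. C6 bears a methyl group and an acetyl group, so both substituents of the alkene stand on the same carbon, and the carbonyl carbon of the acetyl group is attached directly to C6. Two bonds form in this step. C1-C6 forms between the terminal carbon of the nitrile imine and the substituted carbon of the alkene, and N2-C3 forms between the terminal nitrogen and the methylene end. C1-N7, a triple bond as drawn, drops to a double bond, and C6-C3, the double bond of the alkene, drops to a single bond. The product `CC(=O)[C@@:6]1(C)[CH:1]=[N:7][NH:2][CH2:3]1` is a neutral five-membered ring holding both nitrogens: C1 and N2 each bear one hydrogen, C3 bears two, and C6, now a ring carbon with four carbon neighbours, bears the methyl and acetyl groups and is drawn with one configuration. Counted from the separated molecules; in this class two molecules meet at the saddle point; all at B3LYP-D3(BJ)/def2-SVP, geometries and harmonic frequencies too, as ideal gases at 298.15 K and 1 atm each. Added here are the changes in zero-point energy and thermal enthalpy and the entropy term, which is minus the temperature times the change in entropy. This reaction's barrier: 2.7 kcal/mol in electronic energy, 15.9 kcal/mol in free energy; the correction is +13.2 kcal/mol. By itself the entropy term is +12.5 kcal/mol: two molecules that moved freely are one unit at the saddle point, and that motion is now vibration. Four in five of 176 counted reactions of the class show a correction from +12.5 kcal/mol to +14.3 kcal/mol, median +13.2 kcal/mol; here it lies inside that range. For a further reaction of the class: its electronic barrier plus 13.2 kcal/mol, margin 1.1 kcal/mol: enough in at least four of five counted reactions. Here: 2.7 kcal/mol plus 13.2 kcal/mol makes 15.9 kcal/mol, against 15.9 kcal/mol computed: 0.0 kcal/mol apart, inside the margin.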